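Notes to self on one azide with two alkynes. Start from the drawings: `COC(=O)C[N:6]=[N+:9]=[N-:4].FC(F)(F)C[C:1]#[CH:8]>>COC(=O)C[n:6]1[n:9][n:4][cH:8][c:1]1CC(F)(F)F` and `COC(=O)C[N:6]=[N+:9]=[N-:4].FC[C:1]#[CH:8]>>COC(=O)C[n:6]1[n:9][n:4][cH:8][c:1]1CF`. The azide `COC(=O)C[N:6]=[N+:9]=[N-:4]` is the same in both, and N6 carries a methylene bearing the ester group. On the alkyne, C8 is the terminal carbon with its hydrogen, and C1 is the internal carbon carrying a second methylene. That second methylene is where the two reactions differ: in `[CH:8]#[C:1]CC(F)(F)F` it bears a trifluoromethyl group, in `[CH:8]#[C:1]CF` a single fluorine. The change therefore sits next to C1, and not on a reacting atom. Two bonds form, N6-C1 and N4-C8, and the reacting atoms make a ring of five atoms.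

The forecaster reasoned that both groups would act through the saturated framework and pull electron density from the alkyne. It reasoned that this pull should make the alkyne a slightly better partner for the azide. It argued that the lone fluorine would sit closer to C1, while the three fluorines would sit one bond further out. The forecaster concluded that the net pull at C1 should be nearly the same in both. Any remaining small effects were expected to cancel. The forecaster expected the two barriers to come out essentially the same, with a small gap and no preference either way.

Unless the sentence names something else, read every energy as electronic energy at ωB97M-V/def2-TZVP on geometries from B3LYP-D3(BJ)/def2-SVP in the gas phase and every barrier as measured from the separated molecules. For the order of the two barriers: the blind forecast that the two barriers would come out about the same does not hold: the barrier in electronic energy above the separated molecules at ωB97M-V/def2-TZVP//B3LYP-D3(BJ)/def2-SVP in the gas phase for the fluoro member, 17.7 kcal/mol, is lower than that for the trifluoromethyl member, 19.3 kcal/mol. The blind forecast of 0.4 kcal/mol for the gap between the two barriers in electronic energy above the separated molecules at ωB97M-V/def2-TZVP//B3LYP-D3(BJ)/def2-SVP in the gas phase came out 1.2 kcal/mol too small. Side by side, the barrier in electronic energy above the separated molecules at ωB97M-V/def2-TZVP//B3LYP-D3(BJ)/def2-SVP in the gas phase of the fluoro member lies 1.6 kcal/mol below that of the trifluoromethyl member.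

Now the two transition states, bond by bond. Bond orders are Wiberg bond orders in the IAO basis and charges are IAO charges, at B3LYP-D3(BJ)/def2-SVP. The group stands next to C1, so how far has N6-C1 come, and how far N4-C8? N4-C8 and N6-C1 are about equally far along at the transition state of the trifluoromethyl member, and N4-C8 and N6-C1 are about equally far along at the transition state of the fluoro member. On position along the path, the transition state is early in both members. Setting the two members next to each other, the two members are about the same in the share of its change in bond order that N6-C1 has made, the share of its change in bond order that N4-C8 has made, the charge on N6, the charge on N4, the charge on C1 and the charge on C8, all at the transition state.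

Now the far end of the path, at the triazole products: the reaction energy in electronic energy between the separate, relaxed molecules of the two sides at ωB97M-V/def2-TZVP//B3LYP-D3(BJ)/def2-SVP in the gas phase for the trifluoromethyl member, -76.5 kcal/mol, is higher than that for the fluoro member, -77.7 kcal/mol. One last look at the two barriers: the barrier in electronic energy above the separated molecules at B3LYP-D3(BJ)/def2-SVP in the gas phase for the trifluoromethyl member, 11.9 kcal/mol, and that for the fluoro member, 11.0 kcal/mol, are about the same.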